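Three bonds are at issue in `O=[S:8]1CCCC1.C[C@:6]1(C(F)(F)F)[O:5][O:1]1>>O=[S:8]1(=[O:5])CCCC1.C[C:6](C(F)(F)F)=[O:1]`: S8-O5 forms, O5-O1 breaks and O5-C6 breaks. As drawn, from left to right, this step is an oxidation of a sulfoxide to a sulfone by a dioxirane. In `O=[S:8]1CCCC1`, S8 stands in a five-membered ring with four carbons and carries one oxygen. In `C[C@:6]1(C(F)(F)F)[O:5][O:1]1`, C6, O5 and O1 make a three-membered ring, and C6 carries a methyl group and a trifluoromethyl group. O5 ends up on S8 as the second oxygen of `O=S1(=O)CCCC1`. O1 stays on C6, and O1-C6 rises to a double bond, which leaves the ketone `CC(=O)C(F)(F)F`.

A chemist looking at this step has plain questions. How high is the barrier to handing O5 across to S8? How much energy comes out between the two ends? And how far do those two numbers differ when the same structures are priced at another level?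

The structures are settled once: the saddle point and the minima on both sides were optimised at B3LYP-D3(BJ)/def2-SVP, and each further level here is a single point on those same geometries. For what comes next, here the level is B3LYP-D3(BJ)/def2-SVP in the gas phase, energies are told in electronic energy and a barrier is measured from the complex of the two partners, save where something else is named. Getting O5 over to S8 costs a 3.0 kcal/mol barrier in electronic energy above the complex of the two partners at B3LYP-D3(BJ)/def2-SVP in the gas phase. The whole step comes with a -63.4 kcal/mol reaction energy in electronic energy between the minima at the two ends of the path at B3LYP-D3(BJ)/def2-SVP in the gas phase.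

Now the other levels, one name at a time, beginning with the two whose names open like the geometry's own. The first of these gives a 2.8 kcal/mol barrier in electronic energy above the complex of the two partners at B3LYP/6-31G(d)//B3LYP-D3(BJ)/def2-SVP in the gas phase. For the whole step it gives a -62.8 kcal/mol reaction energy in electronic energy between the minima at the two ends of the path at B3LYP/6-31G(d)//B3LYP-D3(BJ)/def2-SVP in the gas phase. From B3LYP-D3(BJ)/def2-SVP to B3LYP/6-31G(d)//B3LYP-D3(BJ)/def2-SVP the barrier, counted from the complex of the two partners, moves by 0.2 kcal/mol: the two values count as about the same; both barriers are in electronic energy in the gas phase.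

What does the next level charge for the same transfer? The answer is a 1.8 kcal/mol barrier in electronic energy above the complex of the two partners at B3LYP-D3(BJ)/def2-TZVP//B3LYP-D3(BJ)/def2-SVP in the gas phase. The two ends of the path stand apart by a -78.9 kcal/mol reaction energy in electronic energy between the minima at the two ends of the path at B3LYP-D3(BJ)/def2-TZVP//B3LYP-D3(BJ)/def2-SVP in the gas phase. From B3LYP-D3(BJ)/def2-SVP to B3LYP-D3(BJ)/def2-TZVP//B3LYP-D3(BJ)/def2-SVP the barrier, counted from the complex of the two partners, falls by 1.2 kcal/mol; both barriers are in electronic energy in the gas phase.

A different name heads the next pair of levels, taken one basis set after the other. The pair opens with a 15.4 kcal/mol barrier in electronic energy above the complex of the two partners at M06-2X/6-31G(d)//B3LYP-D3(BJ)/def2-SVP in the gas phase. Beside it stands a -62.0 kcal/mol reaction energy in electronic energy between the minima at the two ends of the path at M06-2X/6-31G(d)//B3LYP-D3(BJ)/def2-SVP in the gas phase. From B3LYP-D3(BJ)/def2-SVP to M06-2X/6-31G(d)//B3LYP-D3(BJ)/def2-SVP the barrier, counted from the complex of the two partners, rises by 12.4 kcal/mol; both barriers are in electronic energy in the gas phase. The other basis set of the pair gives a 14.2 kcal/mol barrier in electronic energy above the complex of the two partners at M06-2X/6-311+G(d,p)//B3LYP-D3(BJ)/def2-SVP in the gas phase. Its figure for the whole step is a -63.4 kcal/mol reaction energy in electronic energy between the minima at the two ends of the path at M06-2X/6-311+G(d,p)//B3LYP-D3(BJ)/def2-SVP in the gas phase. From B3LYP-D3(BJ)/def2-SVP to M06-2X/6-311+G(d,p)//B3LYP-D3(BJ)/def2-SVP the barrier, counted from the complex of the two partners, rises by 11.2 kcal/mol; both barriers are in electronic energy in the gas phase.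

One name remains, and the same two questions go to it. The cost of moving O5 to S8 comes out as a 9.2 kcal/mol barrier in electronic energy above the complex of the two partners at ωB97X-D/6-311+G(d,p)//B3LYP-D3(BJ)/def2-SVP in the gas phase. The whole step carries a -66.3 kcal/mol reaction energy in electronic energy between the minima at the two ends of the path at ωB97X-D/6-311+G(d,p)//B3LYP-D3(BJ)/def2-SVP in the gas phase. From B3LYP-D3(BJ)/def2-SVP to ωB97X-D/6-311+G(d,p)//B3LYP-D3(BJ)/def2-SVP the barrier, counted from the complex of the two partners, rises by 6.2 kcal/mol; both barriers are in electronic energy in the gas phase.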